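`Cl/[CH:3]=[CH:1]/COC/[CH:8]=[CH:9]/[CH:5]=[CH2:4]`

Own notes, groups before anything else. Chlorine sits on C3, and an ether link joins C1 to C8 in `Cl/[CH:3]=[CH:1]/COC/[CH:8]=[CH:9]/[CH:5]=[CH2:4]>>Cl[C@H:3]1[CH2:4][CH:5]=[CH:9][C@@H:8]2COC[C@@H:1]21`.

As drawn, from left to right, this step is an intramolecular Diels-Alder reaction.

One molecule carries both reacting parts. At one end stands a vinyl chloride unit: C3 holds the chlorine and one hydrogen, and its double-bond partner C1 holds one hydrogen and a methylene of the link. The link reads methylene, oxygen, methylene, three atoms in all, and its other methylene is bonded to C8. At the other end stands the diene, four carbons in a row: C8, C9, C5, C4. C8 holds one hydrogen and the link, C9 and C5 hold one hydrogen each, and C4 is a methylene end. Among the six reacting carbons, C3 alone carries a heteroatom. The oxygen is bonded to neither C1 nor C8; a methylene stands between it and each of them. The C3-C1 double bond is drawn trans, and so is the C9-C8 double bond.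

Two bonds form. C4-C3 joins the methylene end of the diene to the chlorine-bearing carbon, and C8-C1 joins the two carbons that hold the link. C3-C1 drops to a single bond. Inside the diene, C4-C5 drops to a single bond, C9-C8 drops to a single bond, and C5-C9 rises to a double bond. No bond is marked as breaking, and the chlorine stays on C3.

The product is bicyclic. A new six-membered carbocycle runs through C3, C4, C5, C9, C8 and C1, and a new five-membered ring holds the oxygen, the two rings sharing C8-C1. C3 now bears chlorine, one hydrogen, C4 and C1; C4 is a ring methylene; C1 and C8 each bear one hydrogen at the ring fusion; the one double bond of the product lies between C5 and C9. C3, C8 and C1 are drawn as stereocentres.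

B3LYP-D3(BJ)/def2-SVP for energies, geometries and harmonic frequencies alike, an ideal gas at 298.15 K and 1 atm; in this class one molecule passes through the saddle point, and barriers count from the reactant at its lowest located minimum.

Added here are the changes in zero-point energy and thermal enthalpy and the entropy term, which is minus the temperature times the change in entropy.

The barrier goes from 23.8 kcal/mol in electronic energy to 27.4 kcal/mol in free energy: by +3.6 kcal/mol.

The entropy term alone comes to +4.2 kcal/mol: a single molecule keeps its translation and nearly all its rotation on the way to the saddle point.

In the 338 reactions counted for this class the median correction is +4.1 kcal/mol, four in five from +2.8 kcal/mol to +5.1 kcal/mol; here it lies inside that range.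

Among these reactions a correction of +4.1 kcal/mol brought the electronic barrier to the one in free energy, within a margin of 1.3 kcal/mol, in at least four cases in five.

Here: 23.8 kcal/mol plus 4.1 kcal/mol makes 27.9 kcal/mol, against 27.4 kcal/mol computed: 0.5 kcal/mol apart, inside the margin.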